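Notes to self on the bond bookkeeping in `Cc1ccc([C:6]([CH2:7][O:9][CH:8]=[CH2:5])=[CH2:1])cc1>>Cc1ccc([C:6](=[CH2:7])[CH2:1][CH2:5][CH:8]=[O:9])cc1`. C5-C1 forms and O9-C7 breaks. Those are the only bonds made or broken as drawn. Around them, C8-O9 rises to a double bond and C7-C6 rises to a double bond, while C5-C8 drops to a single bond and C6-C1 drops to a single bond. Reading the atoms round as C1, C6, C7, O9, C8, C5 closes a loop, and the transition state is exactly that: the reacting atoms form a ring of six atoms, in a chair shape. The tolyl group hangs on C6 and takes no part in the list of changing bonds. The reactant `[CH2:5]=[CH:8][O:9][CH2:7][C:6](=[CH2:1])c1ccc(C)cc1` is a vinyl ether with a methylene end at C5; the product `[CH2:7]=[C:6]([CH2:1][CH2:5][CH:8]=[O:9])c1ccc(C)cc1` carries an aldehyde at C8 and a new methylene end at C7.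

What I want to pin down: how high is the climb to this saddle point, and how does the answer depend on the method used for the energy on the same geometries?

Convention for everything below: the level is ωB97M-V/def2-TZVP//B3LYP-D3(BJ)/def2-SVP in the gas phase and the energies are given in electronic energy, unless something else is named; a barrier is counted from the minimum at the reactant end of the path. With that fixed, the calculation finds a barrier in electronic energy above the minimum at the reactant end of the path at ωB97M-V/def2-TZVP//B3LYP-D3(BJ)/def2-SVP in the gas phase that comes to 29.5 kcal/mol.

That is one way of quoting it. Next question: what do the other methods say for this same saddle point? Side by side, keeping the structures of the saddle point and of the minima on both sides as B3LYP-D3(BJ)/def2-SVP gave them, the barrier in electronic energy above the minimum at the reactant end of the path in the gas phase is 25.2 kcal/mol at B3LYP-D3(BJ)/def2-SVP, 27.3 kcal/mol at PBE0-D3(BJ)/def2-SVP, 31.1 kcal/mol at ωB97X-D/def2-SVP, 29.9 kcal/mol at ωB97X-D/def2-TZVP and 29.5 kcal/mol at ωB97M-V/def2-TZVP.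

Now each one against the method that supplied the geometry. For the other hybrid in the small basis, going from B3LYP-D3(BJ)/def2-SVP to PBE0-D3(BJ)/def2-SVP//B3LYP-D3(BJ)/def2-SVP, in electronic energy in the gas phase, raises the barrier, counted from the minimum at the reactant end of the path, by 2.1 kcal/mol. For the range-separated functional in the same basis, going from B3LYP-D3(BJ)/def2-SVP to ωB97X-D/def2-SVP//B3LYP-D3(BJ)/def2-SVP, in electronic energy in the gas phase, raises the barrier, counted from the minimum at the reactant end of the path, by 5.8 kcal/mol. And with its basis enlarged, going from B3LYP-D3(BJ)/def2-SVP to ωB97X-D/def2-TZVP//B3LYP-D3(BJ)/def2-SVP, in electronic energy in the gas phase, raises the barrier, counted from the minimum at the reactant end of the path, by 4.7 kcal/mol.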